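`Fc1ccc(-c2ncn(CC[CH2:4][N:7]3[CH2:2][CH2:6][CH2:5][CH2:1][CH2:3]3)c2-c2ccncc2)cc1`

Around the moving part sit these groups: on the ring nitrogen N7 hangs a propyl chain, and the far end of that chain is tied to a nitrogen of an imidazole ring, which carries a fluorophenyl ring and a pyridine ring on neighbouring carbons. Here is the whole molecule: `Fc1ccc(-c2ncn(CC[CH2:4][N:7]3[CH2:2][CH2:6][CH2:5][CH2:1][CH2:3]3)c2-c2ccncc2)cc1`

The step is a piperidine ring leaving its chair.

Reading the ring atom by atom helps. It runs N7-C2-C6-C5-C1-C3 and back to N7, and every carbon in it is a methylene group. C2 and C3 are the carbons on N7, C6 and C1 are the next ones out, and C5 sits opposite N7. C4 is the first carbon of the chain, bonded to N7, and the chain is the only substituent on the ring. The imidazole and its aromatic partners lie at the other end of that chain, away from the ring atoms.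

The drawing leaves some things open. Which way does C4 point in the chair, and what shape does the ring go to? Does the puckering deepen on the way, and does the pyramid at N7 change as the ring moves? How much energy does the step take, and does the end lie above the start?

In the chair, C4 on N7 is axial. From the chair the ring goes over to a twist-boat. At the transition state the ring's puckering amplitude comes to 0.55 Å; it is 0.55 Å in the chair and 0.74 Å in the twist-boat. The total of the bond angles around N7 moves from about 335° through 334° at the transition state to about 340°.

The medium is the gas phase, the energy electronic, the zero the starting minimum; a free energy is named as such. OrbMol v2, a neural network potential taught on ωB97M-V/def2-TZVPD results, gave the structures and energies; only one starting conformer was followed.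

The climb out of the chair takes a 9.3 kcal/mol barrier in electronic energy, and the same step carries a barrier of 9.5 kcal/mol in free energy (298 K, Grimme's low modes). The twist-boat sits behind a barrier of 4.0 kcal/mol in electronic energy for the way back. The step ends 5.3 kcal/mol above where it began in electronic energy. In free energy the end lies at 5.2 kcal/mol against the start.

This is the first leg of a ring inversion; the way on to the other chair was not computed.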